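Look at the two molecules as drawn, because the whole question sits in which groups stand on the reacting atoms. The azide `COC(=O)[N:6]=[N+:4]=[N-:1]` carries an ester group on N6, the nitrogen at its substituted end. N4 stands in the middle of the chain, and N1 is the bare terminal nitrogen. The alkene `COC(OC)/[CH:8]=[CH:3]\C` has a cis double bond between C8 and C3. C8 bears the dimethyl acetal, a saturated carbon with two methoxy groups, and C3 bears a methyl group.

Each end of the azide has to find one alkene carbon, and a ring of five atoms closes. There are two ways to pair the ends. On path 1, N6 bonds to C3 and N1 bonds to C8, giving `COC(=O)[N:6]1[N:4]=[N:1][C@@H:8](C(OC)OC)[C@H:3]1C`, with the ester-bearing nitrogen next to the methyl carbon. On path 2, N6 bonds to C8 and N1 bonds to C3, giving `COC(=O)[N:6]1[N:4]=[N:1][C@@H:3](C)[C@H:8]1C(OC)OC`, with the ester-bearing nitrogen next to the acetal carbon. Each path is one step that forms two new bonds. On each, C8-C3 drops to a single bond, and so does N6-N4. The atoms are the same on both paths, and only the pairing differs.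

The forecaster reasoned that the ester-bearing azide would mainly accept electrons from the alkene. It reasoned that N1 should bond to the alkene carbon richer in electrons. The forecaster thought that the methyl group on C3 would push density toward C8, and that the acetal would be too weak a donor to cancel that. The forecaster argued that N6 with its ester should stay clear of the acetal on C8 because the two largest groups would meet on path 2. The forecaster expected that path 1 would have the lower barrier.

Unless the sentence names something else, read every energy as electronic energy at ωB97M-V/def2-TZVP on geometries from B3LYP-D3(BJ)/def2-SVP in the gas phase and every barrier as measured from the separated molecules. Turning to the energies, the blind forecast that path 1 would have the lower barrier does not hold: the barrier in electronic energy above the separated molecules at ωB97M-V/def2-TZVP//B3LYP-D3(BJ)/def2-SVP in the gas phase on path 1, 19.0 kcal/mol, and that on path 2, 18.8 kcal/mol, are about the same.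

Next, how far has each structure come on its way to the ring? The bond orders are of Wiberg's kind, in the IAO basis, at B3LYP-D3(BJ)/def2-SVP. The transition state is early in both paths. Setting the two saddle points side by side, the two paths are about the same in the mean share of their change in bond order that the two forming bonds have made and the synchronicity, all at the transition state.

The forming lengths are where the two structures can be told apart. Path 1 reaches a saddle point whose reacting atoms form a ring of five atoms, and in the optimised structure N6-C3 at the transition state of path 1, 2.18 Å, and N1-C8, 2.19 Å, are about the same. Path 2 also closes a ring of five reacting atoms at its saddle point, and there N1-C3 at the transition state of path 2, 2.09 Å, is shorter than N6-C8, 2.18 Å.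

Now for the heights of the two saddle points, read against each other. The barrier in electronic energy above the separated molecules at ωB97M-V/def2-TZVP//B3LYP-D3(BJ)/def2-SVP in the gas phase of path 2 and that of path 1 lie 0.2 kcal/mol apart, which counts as about the same. On these figures, path 2 and path 1 lie too close to name a winner.

The ring products at the end of the two paths are a separate question. For these two rings, the reaction energy in electronic energy between the separate, relaxed molecules of the two sides at ωB97M-V/def2-TZVP//B3LYP-D3(BJ)/def2-SVP in the gas phase on path 2, -35.1 kcal/mol, is lower than that on path 1, -33.9 kcal/mol.

The same saddle points can also be read on the energies that come with the geometries themselves. That reading comes to a 12.0 kcal/mol barrier in electronic energy above the separated molecules at B3LYP-D3(BJ)/def2-SVP in the gas phase on path 1. Beside it stands an 11.0 kcal/mol barrier in electronic energy above the separated molecules at B3LYP-D3(BJ)/def2-SVP in the gas phase on path 2.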